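`Cl/[CH:2]=[CH:5]/[CH2:9][SiH3:8]`

Si8-C2 is the bond to be made and Si8-C9 the bond to be broken, and you can read both off the reaction as drawn: `Cl/[CH:2]=[CH:5]/[CH2:9][SiH3:8]>>Cl[C@@H:2]([SiH3:8])[CH:5]=[CH2:9]`. As drawn, from left to right, this step is a 1,3-silyl shift of an allylsilane.

What are you starting from? The reactant, `[SiH3:8][CH2:9]/[CH:5]=[CH:2]/Cl`, is built on a chain of three carbons, C2, C5 and C9, with a double bond between C2 and C5. C2 is the chlorine end of that chain: it carries the chlorine and one hydrogen. C5 carries one hydrogen and links on to C9. C9 is a methylene carbon, and it holds the silyl group, whose silicon, Si8, bears three hydrogens. Across the double bond, the chlorine and C9 stand trans, as the drawing has it. Neither molecule in this reaction holds a ring.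

Where does the silicon have to reach? Count along the chain from Si8 and you pass C9 and C5 to arrive at C2, three bonds away. Which other bonds change? Look at the carbons between the two ends: C5-C2 drops to a single bond, and C9-C5 rises to a double bond. Every bond to chlorine and to hydrogen stays as it is.

What is new in the product, `[CH2:9]=[CH:5][C@H:2]([SiH3:8])Cl`? C2 now bears the silyl group next to its chlorine and hydrogen, and with C5 that makes four different substituents, so C2 is a stereocentre. C9 is now the methylene end of a terminal double bond.

The geometries come from B3LYP-D3(BJ)/def2-SVP; the barriers, electronic energies in the gas phase, count from the reactant at its lowest located minimum. At M06-2X/def2-TZVP this step's barrier is 48.6 kcal/mol, at ωB97M-V/def2-TZVP 49.9 kcal/mol: a move by +1.3 kcal/mol. Its class, 34 steps computed alike, has a median of +1.5 kcal/mol for that change, with eight of ten from +1.1 kcal/mol to +1.9 kcal/mol: this step lies inside that span. A next step of this class computed alike: its barrier at M06-2X/def2-TZVP plus the class's median, give or take 0.4 kcal/mol, is what to expect at ωB97M-V/def2-TZVP: it held in eight of ten or more of these steps. For this step the sum is 50.1 kcal/mol and the barrier at ωB97M-V/def2-TZVP 49.9 kcal/mol: 0.2 kcal/mol apart, within the allowance.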